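`C[C@@H:1](C(=O)C(F)(F)F)[c:7]1[n:8][o:9][c:4](=O)[o:2]1>>C[C@@H:1](C(=O)C(F)(F)F)[N:8]=[C:7]=[O:2].O=[C:4]=[O:9]`

`CC[C@@H:1](C)[c:7]1[n:8][o:9][c:4](=O)[o:2]1>>CC[C@@H:1](C)[N:8]=[C:7]=[O:2].O=[C:4]=[O:9]`

One class holds both reactions shown: taken from left to right as drawn, either one is a loss of carbon dioxide from a dioxazolone to an isocyanate (the Lossen type).

Both reactions begin from one five-membered ring of C7, N8, O9, C4 and O2, with a carbonyl oxygen on C4 and with C7 joined to C1. In each, one molecule stands on the left-hand side and two on the right-hand side: an isocyanate, in which C1 carries the chain N8, C7, O2, and carbon dioxide, built from C4, its carbonyl oxygen and O9. The right-hand side has one new single bond, C1-N8. Gone are C1-C7, N8-O9 and C4-O2, so the ring is open and its atoms are shared between the two products. C7-O2 rises to a double bond, and so does O9-C4. The one group that is changed stands on C1: the trifluoroacetyl member carries a trifluoroacetyl group there, the ethyl member an ethyl group. C1 is an atom whose bonds change, so on both sides the changed group sits directly on a reacting atom, and that atom is bound to C7 on the left-hand side and to N8 on the right-hand side.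

The four numbers rest on the structures optimised at B3LYP-D3(BJ)/def2-SVP, on which the harmonic frequencies are computed at the same level; one definition serves both members: right-hand side less left-hand side, taken between the separate, relaxed molecules of the two sides; only the kind of energy changes; level and medium stay B3LYP-D3(BJ)/def2-SVP and the gas phase; which member has the lower, that is the more negative, reaction energy is said only for differences above 1.0 kcal/mol; each free energy is that of ideal gases at 1 atm and 298.15 K; one molecule ends as two in both reactions: translation and rotation are gained at the cost of vibration, a gain of entropy that the free energy counts and the electronic energy does not. Taken in electronic energy, the reaction energy is -42.6 kcal/mol in the trifluoroacetyl member's case and -40.4 kcal/mol in the ethyl member's: the trifluoroacetyl member is lower in reaction energy by 2.2 kcal/mol. For the reaction energy in free energy the calculation returns -56.3 kcal/mol for the trifluoroacetyl member and -54.6 kcal/mol for the ethyl member: the trifluoroacetyl member is lower in reaction energy by 1.7 kcal/mol. The difference, the ethyl member's reaction energy less the trifluoroacetyl member's, is itself a reaction energy: that of a formal exchange, the ethyl member's reaction run forwards and the trifluoroacetyl member's run backwards. From electronic energy to free energy, -13.7 kcal/mol is the shift of the trifluoroacetyl member's reaction energy and -14.2 kcal/mol that of the ethyl member's; the difference between the two changes by 0.5 kcal/mol, from +2.2 kcal/mol to +1.7 kcal/mol. From 190 reactions of this class 269 pairs were formed and counted: 0.3 kcal/mol is the median size of a difference's change, 14.1 kcal/mol that of a reaction energy's shift; in eight pairs out of ten the change is 0.6 kcal/mol or less; of 104 pairs with a lower member in electronic energy, that member is still the lower in free energy in 93, the other one in none, and the call is too close in 11; the pairs counted for the class include this pair. Given a further pair from this class, carry the difference in electronic energy over unchanged; eight times out of ten the difference in free energy lies within 0.6 kcal/mol of that; in 93 of the 104 ranked pairs the lower member stays the same; for a single reaction energy the median shift is 14.1 kcal/mol: at least twice a difference's 0.3 kcal/mol; the accuracy of the harmonic treatment is not what these counts test. For this pair the rule is off by 0.5 kcal/mol, a miss within the 0.6 kcal/mol that covers eight pairs in ten; the trifluoroacetyl member stays the lower member, in electronic energy and in free energy.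

How often such an estimate holds was counted on some computed cases of the class; for further cases it may hold less often.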